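`N#C[C:2]1=[C:7](c2ccncc2)[O:1][C:8](=[O:9])[C:10]1=[O:6]`

Start with the drawing, and read the ring before anything else. On the left stands a five-membered ring of O1, C7, C2, C10 and C8. C2 carries the cyano group and C7 carries the pyridine ring, while C8 and C10 are neighbouring carbonyl carbons, with O9 on C8 and O6 on C10. Here is the step as drawn: `N#C[C:2]1=[C:7](c2ccncc2)[O:1][C:8](=[O:9])[C:10]1=[O:6]>>N#C[C:2]([C:7](c1ccncc1)=[O:1])=[C:10]=[O:6].[C-:8]#[O+:9]`. What has to go? The bonds O1-C8 and C8-C10 break. On the right, O1 stands as a carbonyl oxygen on C7, C2-C7 has dropped to a single bond, C10 and O6 form the ketene group on C2, and C8 with O9, now triply bonded, has left as a separate molecule. As drawn, from left to right, this step is a loss of carbon monoxide from a furan-2,3-dione to an alpha-oxoketene.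

What would you expect from these structures alone? The forecaster reasoned that the cyano group on C2 should stabilise the developing ketene. It reasoned that the pyridine ring on C7 should conjugate with the new carbonyl. The forecaster argued that a carbon-carbon bond and a carbon-oxygen bond would both have to break before the new bonds were complete. For the overall balance, the forecaster expected the loss of carbon monoxide to offset the two bonds broken. It reasoned that two single bonds would be traded for one extra pi bond and a cumulated pi system. It expected the electronic balance to end uphill.

So how high is the climb? Fix the terms first: unless something else is named, an energy here is an electronic energy at ωB97M-V/def2-TZVP on geometries from B3LYP-D3(BJ)/def2-SVP in the gas phase and a barrier is counted from the reactant at its lowest located minimum. For this saddle point the calculation finds a 28.1 kcal/mol barrier in electronic energy above the reactant at its lowest located minimum at ωB97M-V/def2-TZVP//B3LYP-D3(BJ)/def2-SVP in the gas phase. The blind forecast of 30.0 kcal/mol for the barrier in electronic energy above the reactant at its lowest located minimum at ωB97M-V/def2-TZVP//B3LYP-D3(BJ)/def2-SVP in the gas phase proved 1.9 kcal/mol too high, which counts as a hit. Where does the count begin? Start at the end of the path itself, and you meet a 28.1 kcal/mol barrier in electronic energy above the minimum at the reactant end of the path at ωB97M-V/def2-TZVP//B3LYP-D3(BJ)/def2-SVP in the gas phase.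

Now swap the method: how far does the number move? Keeping the structures of the saddle point and of the minima on both sides as B3LYP-D3(BJ)/def2-SVP gave them, the barrier in electronic energy above the reactant at its lowest located minimum in the gas phase is 31.3 kcal/mol at B3LYP-D3(BJ)/def2-SVP, 29.7 kcal/mol at B3LYP-D3(BJ)/6-31G(d), 31.1 kcal/mol at M06-2X/6-31G(d) and 28.1 kcal/mol at ωB97M-V/def2-TZVP. Take the comparisons one at a time. With B3LYP-D3(BJ)/def2-SVP as the reference, B3LYP-D3(BJ)/6-31G(d)//B3LYP-D3(BJ)/def2-SVP gives a barrier, counted from the reactant at its lowest located minimum, that is 1.6 kcal/mol lower, in electronic energy in the gas phase. And with the other functional? With B3LYP-D3(BJ)/def2-SVP as the reference, M06-2X/6-31G(d)//B3LYP-D3(BJ)/def2-SVP moves the barrier, counted from the reactant at its lowest located minimum, by no more than 0.2 kcal/mol, in electronic energy in the gas phase: the two values count as about the same.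

Last comes the medium: what do continuum models do to this barrier? At B3LYP-D3(BJ)/def2-SVP, in electronic energy, a conductor-like polarizable continuum model of acetonitrile in place of the gas phase raises the barrier, counted from the reactant at its lowest located minimum, by 2.1 kcal/mol. At B3LYP-D3(BJ)/def2-SVP, in electronic energy, the SMD (solvation model based on density) continuum model of acetonitrile in place of the gas phase raises the barrier, counted from the reactant at its lowest located minimum, by 3.7 kcal/mol. The second solvent gets the same two treatments. At B3LYP-D3(BJ)/def2-SVP, in electronic energy, a conductor-like polarizable continuum model of toluene in place of the gas phase raises the barrier, counted from the reactant at its lowest located minimum, by 1.1 kcal/mol. At B3LYP-D3(BJ)/def2-SVP, in electronic energy, the SMD (solvation model based on density) continuum model of toluene in place of the gas phase raises the barrier, counted from the reactant at its lowest located minimum, by 2.5 kcal/mol.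

Where does the step lead? The path closes with a 13.9 kcal/mol reaction energy in electronic energy between the minima at the two ends of the path at ωB97M-V/def2-TZVP//B3LYP-D3(BJ)/def2-SVP in the gas phase. The same two minima also show a 22.5 kcal/mol reaction energy in electronic energy between the minima at the two ends of the path at B3LYP-D3(BJ)/def2-SVP in the gas phase. The separate molecules show a 16.0 kcal/mol reaction energy in electronic energy between the separate, relaxed molecules of the two sides at ωB97M-V/def2-TZVP//B3LYP-D3(BJ)/def2-SVP in the gas phase. The blind forecast of 6.0 kcal/mol for the reaction energy in electronic energy between the separate, relaxed molecules of the two sides at ωB97M-V/def2-TZVP//B3LYP-D3(BJ)/def2-SVP in the gas phase proved 10.0 kcal/mol too low.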